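Every bond stays in place across the step, and the start and end drawings coincide for `Oc1cc(O)ccc1-c1c2ccc(O)[cH:5][c:2]2[n:6]([n:4]1)-[c:8]1[c:3](F)ccc(F)[cH:7]1`, case A, and for `C(=O)(c1ccc(C)c(-c2cc3[c:9]([n:11](-[c:14]4[c:15](cc(c[cH:17]4)F)[F:10])[n:12]c3)n([CH2:16]C)c2=O)c1)NC1CC1`, case B. The step, each time, is a biaryl-type turn through the plane. In each molecule the moving part joins a nitrogen of a pyrazole ring to a difluorophenyl ring: N6-C8 in case A and N11-C14 in case B. The pyrazole ring is fused to a benzene ring in case A and to a pyridone ring in case B. Behind both energies and geometries stands the neural network potential OrbMol v2. Next to the axis of case A, C2 belongs to a fused ring, N4 is bare, C3 bears a fluorine and C7 bears a hydrogen. Around N11-C14 of case B, N12 is bare, C9 belongs to a fused ring, C17 bears a hydrogen and C15 bears a fluorine. Read a bond outward from each axis, the two drawings part. C2 is bonded to a ring carbon carrying H5, whereas C9 is bonded to a ring nitrogen carrying an ethyl group, and H16 sits on the ethyl carbon attached to that nitrogen. The other fluorine also changes position: it lies on the carbon bonded to C7 in case A and on the ring carbon opposite C14 in case B.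

Case A is taken first. Going through the plane brings C2 of case A past C7 and N4 past C3. At the top of the barrier the twist about N6-C8 of case A comes to 1°; it is about 50° in the starting form and about 55° in the final form. On the edge where C2 of case A faces C7, the closest contact at the top of the barrier is H5···H7 at 1.75 Å. Case B passes through the same kind of event, with the ethyl group now standing beside the edge that carries C9. Going through the plane brings C9 of case B past C17 and N12 past C15. At the top of the barrier the angle between the two ring planes of case B comes to 19°; it is about 75° in the starting form and about 80° in the final form. Where C9 of case B passes C17, H16···H17 closes to 1.87 Å at the top of the barrier. Where N12 of case B passes C15, N12···F10 closes to 2.51 Å at the top of the barrier. The dihedral angle C9-N11-C14-C15 of case B is 148° at the top of the barrier. The angle N11-C14-C15 of case B is 120° in the starting form, 122° at the top of the barrier and 120° in the final form. The potential imitates ωB97M-V in def2-TZVPD. The energies that follow belong to the same three points on each path. Counting starts at the starting minimum, with gas-phase electronic energy. The step requires a barrier of 6.2 kcal/mol for case A and a 20.1 kcal/mol barrier for case B. One starting conformer of each molecule was followed. The end of case B lies at 0.4 kcal/mol against the start, which counts as level. The barrier of case B is 13.9 kcal/mol higher than that of case A. End minus start of case A is 0.4 kcal/mol, too little to call one the lower. Case A carries a hydroxyl group on its benzene ring and a dihydroxyphenyl group on its pyrazole ring, while case B carries a ring carbonyl group and a phenyl ring bearing a methyl group and a cyclopropyl amide. The molecules differ in more than the groups beside the axis. In the starting form N11-C14 of case B is 1.42 Å, at the top of the barrier 1.43 Å, in the final form 1.42 Å. Each molecule has a single computed saddle point here, and others may exist.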